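I start where the forecaster started. The forecaster pictured a ring closure in a single act, and it reasoned that both new bonds would come through one saddle point. I keep that in mind and look at what is drawn.

I name the players. Partner A is `Cl[C:9]1=[CH:6]C[CH:8]=[CH:1]1`, which bears C1, C6, C8 and C9, and partner B is `N#C/[CH:3]=[CH:2]/Cl`, which bears C2 and C3. Partner A is a five-membered ring with two double bonds and a chlorine on C9. Partner B is a short chain with a cyano group on C3 and a chlorine on C2. C6-C2 forms. C8-C3 forms. C6-C9 drops to a single bond, and C1-C8 drops to a single bond. C9-C1 rises to a double bond. C2-C3 drops to a single bond. The reacting atoms make a ring of six at the saddle point, and the approach is exo.

Now the rest of the forecast. The forecaster reasoned that the five-membered ring already locks the four diene carbons in the reactive form, so that the cost of climbing should lie in bending both molecules and in the electronic match. The forecaster thought that the cyano group would pull down the empty orbital of the short chain. It reasoned that the cyano group would also polarise the double bond, so that C2 should be the more electrophilic end. The bond at C2 was therefore expected to be the more advanced one. The chlorine on C2 was expected to delay this slightly. The forecaster judged that the chlorine on C9 should change the barrier only slightly. The forecaster assumed that the exo approach would cost something extra. Both new bonds were expected to stand well above their final lengths, and from that the forecaster inferred an early saddle point.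

I go to the geometry. At the chlorine-bearing end of partner B, the optimised structure has C6-C2 at 2.13 Å at the transition state. On this length, the forecast of 2.18 Å for C6-C2 came out 0.05 Å too long, which counts as a hit. Then the cyano end, where I find C8-C3 at 2.36 Å. The forecast of 2.32 Å for C8-C3 came out 0.04 Å too short, which counts as a hit.

How far have the bonds come? I fix the meaning of the terms: by bond order is meant the Wiberg bond order in the IAO basis, by charge the IAO charge, at B3LYP-D3(BJ)/def2-SVP. With that settled, C6-C2 stands at 44% of its change in bond order at the transition state, and C8-C3 stands at 31% of its change in bond order. I also note that the two forming bonds have made 38% of their change in bond order on average. Regarding the position of the saddle point, the blind forecast that the transition state would be early holds: this is an early transition state.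

What remains is the height. One convention before any energy: unless something else is named, an energy here is an electronic energy at ωB97M-V/def2-TZVP on geometries from B3LYP-D3(BJ)/def2-SVP in the gas phase, and a barrier is counted from the separated molecules. The calculation arrives at a barrier in electronic energy above the separated molecules at ωB97M-V/def2-TZVP//B3LYP-D3(BJ)/def2-SVP in the gas phase that comes to 15.9 kcal/mol. As to that height, the blind forecast of 18.0 kcal/mol for the barrier in electronic energy above the separated molecules at ωB97M-V/def2-TZVP//B3LYP-D3(BJ)/def2-SVP in the gas phase came out 2.1 kcal/mol too high.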